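`CC[CH2:4][C:8](=[O:9])[N-:7][N+:3](C)(C)C`

Which groups sit at the reacting atoms? A propyl chain, attached through its methylene carbon C4, stands on the carbonyl carbon C8. C8 also bears O9 and the negatively charged nitrogen N7, and N7 is bonded to N3, which carries three methyl groups and a positive charge: `CC[CH2:4][C:8](=[O:9])[N-:7][N+:3](C)(C)C>>CC[CH2:4][N:7]=[C:8]=[O:9].C[N:3](C)C`.

As drawn, from left to right, this step is a Curtius-type rearrangement of an N-acyl aminimide, the carbon group passing from the acyl carbon to nitrogen as the tertiary amine leaves.

Which bonds change between the labelled atoms? C4-C8 breaks, so the propyl chain parts from the carbonyl carbon. C4-N7 forms, and the chain now stands on nitrogen. N7-N3 breaks as well. C8-N7 rises to a double bond.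

What do the products bear? In `CC[CH2:4][N:7]=[C:8]=[O:9]`, N7 stands between C4 and C8 and carries no formal charge, and C8 is doubly bonded to N7 and to O9. N3 stands in `CN(C)C`, a neutral amine with its three methyl groups.

Electronic energies in the gas phase, barriers from the reactant at its lowest located minimum; both levels on geometries from B3LYP-D3(BJ)/def2-SVP.

Between B3LYP/def2-SVP and B3LYP-D3(BJ)/def2-SVP this step's barrier moves by +2.3 kcal/mol: from 30.9 kcal/mol to 33.2 kcal/mol.

In its class 33 steps are computed alike, median move +1.9 kcal/mol; between +1.3 kcal/mol and +2.1 kcal/mol fall eight of ten moves: this step lies over the upper end of that span.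

For a next step computed alike expect the barrier at B3LYP-D3(BJ)/def2-SVP within 0.6 kcal/mol of its barrier at B3LYP/def2-SVP plus the class's median: of the steps counted, eight of ten or more bear that out.

This step itself: 30.9 kcal/mol at B3LYP/def2-SVP against 33.2 kcal/mol at B3LYP-D3(BJ)/def2-SVP, 2.3 kcal/mol apart; with the median added 32.8 kcal/mol, 0.4 kcal/mol apart: within the allowance; that allowance is the span's longer side from the median: a step can lie beyond the end nearer the median and within the allowance.

This step is one of the 33 steps counted.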